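At the reactant end of the path, before any bond has started to change, two molecules are present and no bond joins them. The step as drawn is `C[c:1]1[n:3][n:10][cH:7][n:11][n:2]1.C[C:9]([N+](=O)[O-])=[CH2:5]>>C[C@@:1]12[N:3]=[N:10][C@@H:7]([N:11]=[N:2]1)[C@:9](C)([N+](=O)[O-])[CH2:5]2`. As drawn, from left to right, this step is a Diels-Alder reaction of an azine with an alkene.

The azine, `C[c:1]1[n:3][n:10][cH:7][n:11][n:2]1`, is a six-membered ring of two carbons and four nitrogens, and the labels run around it in the sequence C1, N3, N10, C7, N11, N2. C1 bears a methyl group and has N2 and N3 as ring neighbours. C7 bears a hydrogen and has N10 and N11 as ring neighbours. These two carbons share no ring bond: a pair of adjacent nitrogens separates them on each side, N3 and N10 on one, N2 and N11 on the other. The alkene, `C[C:9]([N+](=O)[O-])=[CH2:5]`, has its double bond between C5 and C9. C5 is a methylene end with two hydrogens. C9 bears a methyl group and a nitro group, whose nitrogen is bonded directly to this reacting carbon and is drawn with a positive formal charge, with a negative one on an oxygen.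

Two bonds form. C1-C5 forms and joins the methyl-bearing ring carbon to the methylene end. C7-C9 forms and joins the hydrogen-bearing ring carbon to the carbon with the methyl and nitro groups. No bond breaks outright; the other seven bonds that take part change their order. C5-C9 drops to a single bond. Around C1, C1-N2 and C1-N3 each drops to a single bond. Around C7, N11-C7 and N10-C7 each drops to a single bond. N2-N11 rises to a double bond, and N3-N10 rises to a double bond.

The product, `C[C@@:1]12[N:3]=[N:10][C@@H:7]([N:11]=[N:2]1)[C@:9](C)([N+](=O)[O-])[CH2:5]2`, holds every atom of both partners. It is bicyclic: C1 and C7 are bridgeheads, linked by three bridges of two atoms each, N3-N10, N2-N11 and C5-C9. C1 now has four single bonds, to the methyl carbon, N2, N3 and C5. C9 is bonded to C5, C7, its methyl carbon and the nitro nitrogen, and C5 keeps its two hydrogens.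

At B3LYP-D3(BJ)/def2-SVP in the gas phase: electronic energies, counted from the complex of the two partners; a bond's progress is the share made of its change in Wiberg bond order between the path's two ends. The step has a barrier of 19.1 kcal/mol and a reaction energy of -13.2 kcal/mol. The saddle point in numbers: C1-C5 2.08 Å (bond order 0.41) and C7-C9 2.17 Å (bond order 0.34). There the two forming bonds have come 40% of their way on the mean; in its class, 210 steps computed alike, the median is 42% and eight of ten lie between 39% and 44%: this step lies at the lower edge of that span, within a point of its end. Up to a reaction energy of -7.0 kcal/mol, their median, these steps make up the more downhill half, with saddle points at a median of 41%; the other half at 43%: in this class the bonds have come less far at the saddle points of the more downhill steps; this step is of the more downhill half. Three classes, computed alike and ordered by their median reaction energies, each with that median and, behind it, the median of how far the bonds have come at its saddle points: a retro-Diels-Alder loss of dinitrogen from a 3,6-dihydropyridazine to a diene, 274 steps: -31.5 kcal/mol, 38%; a rearrangement of an isocyanide to a nitrile, 195 steps: -19.3 kcal/mol, 61%; this step's class, 210 steps: -7.0 kcal/mol, 42%. In this step's class the bonds have come within 3 points of the class's median in eight of ten or more of the steps: so much to allow for on a next step of the class; less far the more downhill that next step is. B3LYP-D3(BJ)/def2-SVP puts this step's reaction energy too high: on the same geometries ωB97M-V/def2-TZVP gives -18.7 kcal/mol. At ωB97M-V/def2-TZVP the median reaction energy for this step's class would be about -13 kcal/mol in place of -7.0 kcal/mol.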